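How high is the barrier of `Fc1ccccc1[C:5]#[N+:4][S-:9].Br[C:2]#[CH:3]>>Fc1ccccc1-[c:5]1[n:4][s:9][cH:3][c:2]1Br`, and what does its transition state look like?

The forecaster judged the nitrile sulfide to be an unstable dipole that should react readily. The step drawn here, read from left to right, is a 1,3-dipolar cycloaddition of a nitrile sulfide to an alkyne. In the drawing, partner A is `Fc1ccccc1[C:5]#[N+:4][S-:9]`, which bears N4, C5 and S9, and partner B is `[CH:3]#[C:2]Br`, which bears C2 and C3. Partner A has a chain in which C5 is triple-bonded to N4, with a formal positive charge on N4 and a formal negative charge on S9. C5 also carries the fluorophenyl ring, with the fluorine in the ortho position. In partner B, C2 is triple-bonded to C3, C2 carries the bromine and C3 carries a hydrogen. Two bonds form, C5-C2 and S9-C3. They close a five-membered ring of C5, N4, S9, C3 and C2, drawn aromatic and free of formal charges.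

The forecaster reasoned that a reactive dipole and an aromatic product should keep the electronic barrier small. It reasoned that two molecules coming together should pay an entropic penalty at room temperature, and that this penalty should push the free-energy barrier up. The forecaster concluded that a strongly exergonic step with a small intrinsic barrier should pass through an early transition state. Both forming bonds should then still be long at the saddle point. The forecaster reasoned that a sulfur-carbon bond should measure longer than a carbon-carbon bond at the same stage because of the size of sulfur.

Geometry opens the answer, and the carbon-carbon bond is the place to start. The end of the path supplies the reference, where the calculation has C5-C2 measuring 1.44 Å at the product end of the path. The optimised saddle point has C5-C2 measuring 2.38 Å at the transition state, and the forecast of 2.25 Å for C5-C2 came out 0.13 Å too short, which counts as a hit. The sulfur-carbon bond is the second length to examine. The path ends with S9-C3 measuring 1.72 Å at the product end of the path. The transition state has S9-C3 measuring 2.68 Å at the transition state, and the forecast of 2.60 Å for S9-C3 came out 0.08 Å too short, which counts as a hit.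

The look of the transition state comes next. Along the path the bonds change in one stage. By bond order is meant the Wiberg bond order in the IAO basis, by charge the IAO charge, at B3LYP-D3(BJ)/def2-SVP. The forming bonds stand as C5-C2 with a bond order of 0.20 at the transition state and S9-C3 with a bond order of 0.25. The multiple bonds appear as C5-N4 with a bond order of 2.19 and C2-C3 with a bond order of 2.59. C5-C2 has made 17% of its change in bond order, and S9-C3 has made 20% of its change in bond order. The two forming bonds have made 18% of their change in bond order on average. The blind forecast that the transition state would be early holds: the saddle point is early.

What remains is the energy of the step. Barriers are counted from the separated molecules; unless something else is named they are given in free energy (harmonic, 1 atm), in the gas phase, at ωB97M-V/def2-TZVP//B3LYP-D3(BJ)/def2-SVP. The electronic energy of the saddle point divides into distortion and interaction. The 11.9 kcal/mol of electronic energy to distort partner A, the 10.3 kcal/mol of electronic energy to distort partner B and the electronic interaction energy of -14.9 kcal/mol between them add up to the barrier of 7.3 kcal/mol in electronic energy above the separated molecules at B3LYP-D3(BJ)/def2-SVP in the gas phase. Going from the gas phase to the SMD (solvation model based on density) continuum model of acetonitrile at B3LYP-D3(BJ)/def2-SVP, in electronic energy, raises the barrier, counted from the separated molecules, by 2.0 kcal/mol. For the second medium, going from the gas phase to the SMD (solvation model based on density) continuum model of toluene at B3LYP-D3(BJ)/def2-SVP, in electronic energy, raises the barrier, counted from the separated molecules, by 1.7 kcal/mol. The overall balance of the step comes to a -74.8 kcal/mol reaction energy in free energy (harmonic, 1 atm) between the separate, relaxed molecules of the two sides at ωB97M-V/def2-TZVP//B3LYP-D3(BJ)/def2-SVP in the gas phase. The free-energy climb closes the answer. The barrier in free energy (harmonic, 1 atm) above the separated molecules in the gas phase, always with the saddle point and the minima on both sides as optimised at B3LYP-D3(BJ)/def2-SVP, comes to 18.3 kcal/mol at B3LYP-D3(BJ)/def2-SVP, 20.2 kcal/mol at B3LYP-D3(BJ)/def2-TZVP, 18.1 kcal/mol at PBE0-D3(BJ)/def2-SVP, 22.1 kcal/mol at ωB97X-D/def2-SVP and 21.5 kcal/mol at ωB97M-V/def2-TZVP. The blind forecast of 21.0 kcal/mol for the barrier in free energy (harmonic, 1 atm) above the separated molecules at ωB97M-V/def2-TZVP//B3LYP-D3(BJ)/def2-SVP in the gas phase came out 0.5 kcal/mol too low, which counts as a hit.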